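`CC[C@:6]1(c2ccco2)[CH2:9][C:7](=O)[O:5]1>>CC[C:6](c1ccco1)=[O:5].O=[C:7]=[CH2:9]`

`CC[C@@:6]1(c2cc(F)cc(F)c2)[CH2:9][C:7](=O)[O:5]1>>CC[C:6](c1cc(F)cc(F)c1)=[O:5].O=[C:7]=[CH2:9]`

Each of the two reactions drawn here, read from left to right, is a [2+2] cycloreversion of a beta-lactone to a ketene and a carbonyl compound.

What stays the same in both reactions is the core of the reactant: a beta-lactone, a four-membered ring of three carbons and one oxygen. Around that ring, O5 is bonded to C7, C7 to C9, C9 to C6, and C6 back to O5. C7 is the carbonyl carbon of the lactone and keeps its exocyclic oxygen, C9 is a methylene carbon, and C6 bears an ethyl group and the group that varies. In the 2-furyl member and in the 3,5-difluorophenyl member, the ring bonds C9-C6 and O5-C7 break. C9-C7 rises to a double bond, and C6-O5 rises to a double bond. The one group that is changed sits directly on C6, an atom that loses a bond. In the 2-furyl member it is a furan ring, joined to C6 through the carbon next to its ring oxygen. In the 3,5-difluorophenyl member it is a benzene ring with a fluorine on each of the two meta positions. C7 and C9 end up in ketene, the product shared by the two reactions. C6 and O5 end up as the carbonyl group of a ketone, where C6 still bears the ethyl group and the varied group.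

The level and the medium stay the same throughout: B3LYP-D3(BJ)/def2-SVP, in the gas phase; which barrier is the lower is said only for gaps over 1.0 kcal/mol; both kinds of energy rest on the geometries computed at B3LYP-D3(BJ)/def2-SVP, and the harmonic frequencies are computed there too; the two barriers have the same kind of zero: the reactant at its lowest located minimum; zero-point-corrected means that the zero-point energy of the harmonic vibrations is added to the electronic energy.

The 2-furyl member's barrier stands at 44.5 kcal/mol and the 3,5-difluorophenyl member's at 49.1 kcal/mol in electronic energy: the 2-furyl member has the lower barrier, by 4.6 kcal/mol.

In the zero-point-corrected energy, the 2-furyl member has a barrier of 42.1 kcal/mol and the 3,5-difluorophenyl member one of 46.3 kcal/mol: the 2-furyl member has the lower barrier, by 4.2 kcal/mol.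

The barriers move by -2.4 kcal/mol for the 2-furyl member and by -2.8 kcal/mol for the 3,5-difluorophenyl member between electronic energy and the zero-point-corrected energy; the gap, the 3,5-difluorophenyl member's barrier less the 2-furyl member's, goes from +4.6 kcal/mol to +4.2 kcal/mol: a move of 0.4 kcal/mol.

Among 170 counted pairs that 138 reactions of the class form, 3.0 kcal/mol is the median size of a barrier's move and 0.2 kcal/mol that of a gap's; eight of ten gaps move by 0.5 kcal/mol or less; of the 129 pairs whose gap is called in electronic energy, the order in the zero-point-corrected energy is the same in 124, the reverse in none and too close to call in 5; this pair is one of those counted.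

When a further pair of the class is taken up, the gap in the zero-point-corrected energy is usually found within 0.5 kcal/mol of the gap in electronic energy; a barrier by itself moves by 3.0 kcal/mol in the median, at least twice as far as a gap (0.2 kcal/mol); how true the harmonic treatment is lies outside these numbers.

This pair's gap moves by 0.4 kcal/mol, within the allowance of 0.5 kcal/mol; and the order stands: the lower barrier is the 2-furyl member's in electronic energy and in the zero-point-corrected energy.

How often such an estimate holds was counted on some computed cases of the class; for further cases it may hold less often.

Outside that comparison, on the same geometries, the more reliable ωB97M-V/def2-TZVP gives electronic barriers of 53.0 kcal/mol for the 2-furyl member and 55.7 kcal/mol for the 3,5-difluorophenyl member.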